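The structures of `C[Si](C)(C)[C:5]1=[CH:8][CH2:7]O[CH2:6]1>>C[Si](C)(C)[c:5]1[cH:8][cH:7]o[cH:6]1.[H][H]` show at once what sits on and next to the reacting atoms. As drawn, from left to right, this step is a loss of dihydrogen from a five-membered ring (a 1,4-elimination across the ring).

The reactant, `C[Si](C)(C)[C:5]1=[CH:8][CH2:7]O[CH2:6]1`, is a dihydrofuran. Its ring runs from C5 through C8, C7 and the ring oxygen to C6, and from C6 back to C5. The one carbon-carbon double bond of this ring, as drawn, joins C5 and C8. C5 bears the trimethylsilyl group and no hydrogen, and C8 bears one hydrogen. C7 and C6 are both methylene carbons, and both are bonded to the ring oxygen, which is therefore the direct neighbour of each carbon that gives up a hydrogen. Beyond that oxygen, the two carbons differ in their surroundings. C6 is bonded to C5, so the carbon bearing the trimethylsilyl group stands right next to it. C7 is bonded to C8, so that group stands one atom further along the ring from C7. Neither C6 nor C7 carries any substituent of its own apart from its two hydrogens, and one of these on each carbon is named here after that carbon: H7 on C7 and H6 on C6.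

The account of the step can now be given bond by bond. H7-C7 breaks and C6-H6 breaks, and H7-H6 forms, so the two named hydrogens leave as dihydrogen, `[H][H]`. Each of C7 and C6 keeps its other hydrogen. Within the ring, the double bond moves: C8-C5 drops to a single bond, while C7-C8 and C5-C6 each rise to a double bond in the drawn product. That product, `C[Si](C)(C)[c:5]1[cH:8][cH:7]o[cH:6]1`, is a furan ring with the trimethylsilyl group still on C5. The bonds from the ring oxygen to C6 and C7 stand in both structures, as does the bond from C5 to silicon, and none of them is among the bonds that change. The two drawn ends name these changes. The path followed down from the saddle point to both ends gives the position of the saddle point between them.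

Energies are electronic, at B3LYP-D3(BJ)/def2-SVP in the gas phase, counted from the minimum at the reactant end of the path; how far a bond has come means the share made of its change in Wiberg bond order between the path's two ends. The step has a barrier of 50.2 kcal/mol and a reaction energy of +10.7 kcal/mol. The saddle point in numbers: H7-H6 1.06 Å (bond order 0.42), H7-C7 1.51 Å (bond order 0.46) and C6-H6 1.50 Å (bond order 0.47). At the saddle point the three forming and breaking bonds have come 47% of their way on the mean; its class, 128 steps computed alike, has a median of 47%, with eight of ten from 45% to 55%: this step lies inside that span. Up to a reaction energy of +10.1 kcal/mol, their median, these steps make up the less uphill half, with saddle points at a median of 45%; the other half at 48%: in this class the bonds have come less far at the saddle points of the less uphill steps; this step is of the more uphill half. Beside two other classes computed alike, from the most downhill on, each with its median reaction energy and the median of how far the bonds have come at its saddle points: 3,848 steps of the kind a Diels-Alder reaction: -34.9 kcal/mol, 35%; 66 steps of the kind a transfer of two hydrogens from formic acid to a carbonyl group, drawn as one step: -17.7 kcal/mol, 42%; this step's own class, 128 steps: +10.1 kcal/mol, 47%. Within 8 points of the median of this step's class: there lie eight of ten or more of its steps, and so much a next step of the class has to allow for; less far the less uphill that next step is.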